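`O=[C:7]=[CH:1]Cl.FC(F)C[CH:4]=[O:8]>>O=[C:7]1[C@@H:1](Cl)[C@H:4](CC(F)F)[O:8]1`

`O=[C:7]=[CH:1]Br.FC(F)C[CH:4]=[O:8]>>O=[C:7]1[C@@H:1](Br)[C@H:4](CC(F)F)[O:8]1`

As drawn, from left to right, either reaction is a [2+2] cycloaddition of a ketene with a carbonyl compound to a beta-lactone.

The single change between the two structures is the halogen on C1: the chloro member carries a chlorine atom there, the bromo member a bromine atom. In each ketene, C1 also bears one hydrogen and is double-bonded to C7, and C7 is double-bonded to an oxygen atom that carries no label. The partner in both members is the same aldehyde, whose carbonyl carbon C4 is double-bonded to O8 and bears one hydrogen and a side chain: a methylene carbon joined to a carbon with two fluorine atoms and one hydrogen. Two bonds form in both reactions, C1-C4 and C7-O8. No bond breaks as drawn; C1-C7 drops to a single bond, and C4-O8 drops to a single bond. The halogen stands directly on a reacting atom: C1 is one end of the new C1-C4 bond. Each product holds a four-membered ring of three carbons and one oxygen. The ring runs from C7 through C1 and C4 to O8, which closes back on C7; C7 keeps its unlabelled oxygen as a carbonyl group, C1 bears the halogen and one hydrogen, and C4 bears the side chain and one hydrogen.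

The geometries come from B3LYP-D3(BJ)/def2-SVP for both levels; two barriers that lie 1.0 kcal/mol or less apart count as too close to call; every barrier below is an electronic energy in the gas phase; a barrier means, for both members, the height above the separated molecules. The barriers at B3LYP-D3(BJ)/def2-SVP are 11.3 kcal/mol for the chloro member and 14.7 kcal/mol for the bromo member; the gap is 3.4 kcal/mol, and the lower barrier is the chloro member's. For the chloro member the barrier at ωB97M-V/def2-TZVP is 16.8 kcal/mol, for the bromo member it is 20.3 kcal/mol: the chloro member has the lower one, by 3.5 kcal/mol. The barriers move by +5.5 kcal/mol for the chloro member and by +5.6 kcal/mol for the bromo member between B3LYP-D3(BJ)/def2-SVP and ωB97M-V/def2-TZVP; taken as the bromo member's barrier less the chloro member's, the gap is +3.4 kcal/mol at B3LYP-D3(BJ)/def2-SVP and +3.5 kcal/mol at ωB97M-V/def2-TZVP, a move of 0.1 kcal/mol. With 461 pairs of 357 reactions of this class counted, the same change of level moves a barrier by 4.7 kcal/mol in the median and a pair's gap by 0.7 kcal/mol, sizes without sign; eight of ten gaps move by 1.5 kcal/mol or less; of the 338 pairs whose gap is called at B3LYP-D3(BJ)/def2-SVP, the order is kept at ωB97M-V/def2-TZVP by 306, turned round by 4 and too close to call for 28; this pair is one of those counted. For a further pair of this class, the gap at ωB97M-V/def2-TZVP is usually found within 1.5 kcal/mol of the gap at B3LYP-D3(BJ)/def2-SVP; a single barrier is another matter: its median move, 4.7 kcal/mol, is at least twice the gap's, 0.7 kcal/mol; these numbers are on the change of level alone, not on how true either level is. This pair's own move of the gap, 0.1 kcal/mol, lies within the 1.5 kcal/mol of eight in ten; and the order stands: the lower barrier is the chloro member's at B3LYP-D3(BJ)/def2-SVP and at ωB97M-V/def2-TZVP.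

How often such an estimate holds was counted on some computed cases of the class; for further cases it may hold less often.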